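3-chlorophenyl member: `Clc1cccc([C@H:3]([CH:4]=[CH2:1])[S:8][C:7]#[N:2])c1>>Clc1cccc(/[CH:3]=[CH:4]/[CH2:1][N:2]=[C:7]=[S:8])c1`

Cyclopentyl member: `C1CCC([C@@H:3]([CH:4]=[CH2:1])[S:8][C:7]#[N:2])C1>>C1CCC(/[CH:3]=[CH:4]/[CH2:1][N:2]=[C:7]=[S:8])C1`

One class holds both reactions shown: taken from left to right as drawn, either one is a [3,3]-sigmatropic rearrangement of an allylic cyanate or thiocyanate to an isocyanate or isothiocyanate.

One change separates the two structures: the group on C3, an aromatic ring bearing chlorine in the 3-chlorophenyl member and a saturated five-membered ring in the cyclopentyl member. Everything else in these notes applies to both. Left-hand side: an allylic thiocyanate. C3 carries the varied group, one hydrogen, S8 and C4; C4 is double-bonded to the terminal carbon C1; S8 is bonded to C7, and C7 is triple-bonded to N2. Right-hand side: an allylic isothiocyanate, with C1 now a methylene carbon. Bond changes to remember: N2-C1 is new and S8-C3 is gone. C4-C1 drops to a single bond, while C3-C4 rises to a double bond. C7-S8 also rises to a double bond, and N2-C7 goes from triple to double as drawn. Position of the varied group: directly on C3, an atom whose bonds change, on both sides. On the left, C3 is a saturated carbon holding S8; on the right, it is an alkene carbon. The group is further off from C1, with C4 in between, and further still from N2.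

The same structures, those optimised at B3LYP-D3(BJ)/def2-SVP, are used at both levels; the reaction energies compared are electronic ones, for the gas phase; one definition serves both members: right-hand side less left-hand side, taken between the reactant and the product, each at its lowest located minimum; which member has the lower, that is the more negative, reaction energy is said only for differences above 1.0 kcal/mol.

At B3LYP/def2-SVP the 3-chlorophenyl member shows a reaction energy of -20.1 kcal/mol, the cyclopentyl member one of -16.0 kcal/mol; the two differ by 4.1 kcal/mol, with the 3-chlorophenyl member the lower.

At B3LYP-D3(BJ)/def2-SVP, -17.3 kcal/mol is computed as the reaction energy of the 3-chlorophenyl member, -12.3 kcal/mol as that of the cyclopentyl member; the two differ by 5.0 kcal/mol, with the 3-chlorophenyl member the lower.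

The difference, the cyclopentyl member's reaction energy less the 3-chlorophenyl member's, is what a formal exchange would cost or give: the cyclopentyl member's reaction forwards together with the 3-chlorophenyl member's backwards.

The shifts from B3LYP/def2-SVP to B3LYP-D3(BJ)/def2-SVP are +2.8 kcal/mol (the 3-chlorophenyl member) and +3.7 kcal/mol (the cyclopentyl member); the difference was +4.1 kcal/mol and becomes +5.0 kcal/mol: a change of 0.9 kcal/mol.

Within the class (206 counted pairs from 148 reactions), the median sizes are 1.0 kcal/mol for the shift of a reaction energy and 0.7 kcal/mol for the change of a difference; in eight pairs out of ten the change stays at 1.4 kcal/mol or less; a lower member is named at B3LYP/def2-SVP in 144 pairs; at B3LYP-D3(BJ)/def2-SVP that member stays lower in 125, gives way in none, and the call is too close in 19; this pair was itself counted.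

In the case of one more pair from this class, the difference at B3LYP-D3(BJ)/def2-SVP can be put equal to the one at B3LYP/def2-SVP, a rule that is off by 1.4 kcal/mol or less eight times out of ten; in 125 of the 144 ranked pairs the lower member stays the same; single reaction energies are shifted more, but less than twice as much: 1.0 kcal/mol against 0.7 kcal/mol in the median; the accuracy of either level is not what these counts test.

For this pair the rule is off by 0.9 kcal/mol, a miss within the 1.4 kcal/mol that covers eight pairs in ten; the ranking is the same both times: the 3-chlorophenyl member lies lower at B3LYP/def2-SVP and at B3LYP-D3(BJ)/def2-SVP.

How often such an estimate holds was counted on some computed cases of the class; for further cases it may hold less often.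

B3LYP-D3(BJ)/def2-SVP puts the reaction energies too low: on the same geometries ωB97M-V/def2-TZVP gives -7.9 kcal/mol for the 3-chlorophenyl member and -4.4 kcal/mol for the cyclopentyl member.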